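`CN(C)[C:9]([O:2][C@@H:8](C(N)=O)[CH:5]=[CH2:7])=[CH2:1]`

A: Read the change off the labels. C1-C7 forms, O2-C8 breaks. Around them, C9-O2 rises to a double bond and C8-C5 rises to a double bond, while C1-C9 drops to a single bond and C5-C7 drops to a single bond.

B: Show me the molecule.

A: The reactant is `CN(C)[C:9]([O:2][C@@H:8](C(N)=O)[CH:5]=[CH2:7])=[CH2:1]`, the product `CN(C)[C:9](=[O:2])[CH2:1][CH2:7]/[CH:5]=[CH:8]\C(N)=O`. C9 carries the dimethylamino group, C8 the primary amide group. At the transition state the reacting atoms form a ring of six atoms, in a boat shape.

B: Only one molecule, then. How high is the saddle point, and how many values can it be given?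

A: A convention comes before any value: the level is ωB97M-V/def2-TZVP//B3LYP-D3(BJ)/def2-SVP in the gas phase and the energies are given in electronic energy, unless something else is named; a barrier is counted from the reactant at its lowest located minimum. On those terms the calculation finds a 28.9 kcal/mol barrier in electronic energy above the reactant at its lowest located minimum at ωB97M-V/def2-TZVP//B3LYP-D3(BJ)/def2-SVP in the gas phase.

B: What does zero-point energy do to it?

A: With that term included we have a 27.9 kcal/mol barrier in electronic energy with zero-point energy above the reactant at its lowest located minimum at ωB97M-V/def2-TZVP//B3LYP-D3(BJ)/def2-SVP in the gas phase.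

B: And the enthalpy? Remind me what is meant.

A: The enthalpy of activation is the difference in heat content between the saddle point and the reactant, thermal contributions of the vibrations, rotations and translations included. For this step, going from electronic energy to enthalpy at B3LYP-D3(BJ)/def2-SVP in the gas phase lowers the barrier, counted from the reactant at its lowest located minimum, by 1.4 kcal/mol. The value itself is a 27.5 kcal/mol barrier in enthalpy above the reactant at its lowest located minimum at ωB97M-V/def2-TZVP//B3LYP-D3(BJ)/def2-SVP in the gas phase.

B: Now the free energy, with every vibration taken as harmonic.

A: The computed result is a 28.5 kcal/mol barrier in free energy (harmonic, 1 atm) above the reactant at its lowest located minimum at ωB97M-V/def2-TZVP//B3LYP-D3(BJ)/def2-SVP in the gas phase. As for the distance from where we began, going from electronic energy to free energy (harmonic, 1 atm) at B3LYP-D3(BJ)/def2-SVP in the gas phase moves the barrier, counted from the reactant at its lowest located minimum, by 0.4 kcal/mol, which counts as about the same.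

B: What happens if the low modes are handled after Grimme?

A: That treatment leaves a 28.4 kcal/mol barrier in free energy (low modes after Grimme, 1 atm) above the reactant at its lowest located minimum at ωB97M-V/def2-TZVP//B3LYP-D3(BJ)/def2-SVP in the gas phase.

B: And the standard state?

A: In the harmonic treatment the other standard state yields a 28.5 kcal/mol barrier in free energy (harmonic, 1 M) above the reactant at its lowest located minimum at ωB97M-V/def2-TZVP//B3LYP-D3(BJ)/def2-SVP in the gas phase.

B: So much for the kind of energy. From where is all this counted? The path down from the saddle point ends in a minimum of its own on the reactant side.

A: Counting from that point, the optimised structures give a 23.4 kcal/mol barrier in electronic energy above the minimum at the reactant end of the path at ωB97M-V/def2-TZVP//B3LYP-D3(BJ)/def2-SVP in the gas phase.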